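Let us put the two starting molecules on the board, `C/[N:4]=[C:7](\C)[O:1][C:8](=O)c1ccc(OC)cc1` and `C/[N:4]=[C:7](\C)[O:1][C:8](=O)C(C)(C)C`. In each, O1 links two carbons: the carbonyl carbon C8 and C7. C7 carries a methyl group and a double bond to N4, and N4 carries a methyl group of its own. We write the step once for the first member: `COc1ccc([C:8](=O)[O:1]/[C:7](C)=[N:4]/C)cc1>>COc1ccc([C:8](=O)[N:4](C)[C:7](C)=[O:1])cc1`. The acyl group moves from oxygen to nitrogen. N4-C8 forms and O1-C8 breaks, while C7-O1 rises to a double bond and C7-N4 drops to a single bond.

What do we change? Only the group on C8: a 4-methoxyphenyl ring in one member, a tert-butyl group in the other. It stands directly on a reacting atom, the carbon at which N4-C8 forms and O1-C8 breaks.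

The forecaster reasoned that N4 would have to pass close to the three methyl groups of the tert-butyl group on its way to C8. The forecaster argued that this group would also push electron density toward the carbonyl and leave C8 a poorer acceptor. Both effects were expected to raise the barrier. The forecaster pictured the flat 4-methoxyphenyl ring rotating out of the way of the incoming nitrogen. It thought that conjugation would stabilize the aryl reactant and that part of it would be lost on the way to the transition state. The forecaster judged that the penalty of the branched group would outweigh this conjugation. It expected the 4-methoxyphenyl member to have the lower barrier by a stated margin.

What follows is electronic energy at ωB97M-V/def2-TZVP on geometries from B3LYP-D3(BJ)/def2-SVP in the gas phase wherever nothing else is named, with each barrier counted from the reactant at its lowest located minimum. As to direction, the blind forecast that the 4-methoxyphenyl member would have the lower barrier does not hold: the barrier in electronic energy above the reactant at its lowest located minimum at ωB97M-V/def2-TZVP//B3LYP-D3(BJ)/def2-SVP in the gas phase for the 4-methoxyphenyl member, 23.0 kcal/mol, is higher than that for the tert-butyl member, 19.2 kcal/mol. The blind forecast of 2.0 kcal/mol for the gap by which the 4-methoxyphenyl member would lie below the other, both barriers taken in electronic energy above the reactant at its lowest located minimum at ωB97M-V/def2-TZVP//B3LYP-D3(BJ)/def2-SVP in the gas phase, came out 5.8 kcal/mol too large. Going from the ring to the tert-butyl group on C8, the barrier in electronic energy above the reactant at its lowest located minimum at ωB97M-V/def2-TZVP//B3LYP-D3(BJ)/def2-SVP in the gas phase of the tert-butyl member lies 3.8 kcal/mol below that of the 4-methoxyphenyl member.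

Now we look at each saddle point in turn. Bond orders are Wiberg bond orders in the IAO basis, at B3LYP-D3(BJ)/def2-SVP. Our questions go to the two bonds at C8, where the change was made, N4-C8 and then O1-C8, and to how evenly they change. The two members are about the same in the mean share of their change in bond order that the two forming and breaking bonds have made, the share of its change in bond order that N4-C8 has made, the share of its change in bond order that O1-C8 has made and the synchronicity, all at the transition state. And where on the path does each saddle point stand? The transition state is central in both members.

Next we go to the product end of the step, with N4 bound to both C7 and C8 in each member. There, the reaction energy in electronic energy between the separate, relaxed molecules of the two sides at ωB97M-V/def2-TZVP//B3LYP-D3(BJ)/def2-SVP in the gas phase for the tert-butyl member, -9.8 kcal/mol, is higher than that for the 4-methoxyphenyl member, -14.4 kcal/mol.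

We close with the two members at the geometry's own level, where the barrier in electronic energy above the reactant at its lowest located minimum at B3LYP-D3(BJ)/def2-SVP in the gas phase for the 4-methoxyphenyl member, 21.9 kcal/mol, is higher than that for the tert-butyl member, 18.0 kcal/mol.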